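The 2-chlorophenyl member: `CC[C@@:8]1(c2ccccc2Cl)[CH2:3][C:7](=O)[O:6]1>>CC[C:8](c1ccccc1Cl)=[O:6].O=[C:7]=[CH2:3]`. The 3,5-difluorophenyl member: `CC[C@@:8]1(c2cc(F)cc(F)c2)[CH2:3][C:7](=O)[O:6]1>>CC[C:8](c1cc(F)cc(F)c1)=[O:6].O=[C:7]=[CH2:3]`. Taken from left to right as drawn, the one reaction is a [2+2] cycloreversion of a beta-lactone to a ketene and a carbonyl compound and so is the other.

The single change between the two structures is the aryl group on C8: a 2-chlorophenyl group in the 2-chlorophenyl member, a 3,5-difluorophenyl group in the 3,5-difluorophenyl member. The left-hand side of each reaction holds one molecule, a beta-lactone with a four-membered ring. That ring runs from C8 through C3 and C7 to O6 and closes back on C8. The right-hand side holds two molecules, a ketone and ketene; the ketene is one and the same molecule in both members. Two ring bonds are lost in each reaction: C3-C8 breaks and O6-C7 breaks. C3-C7 rises to a double bond, which gives the ketene its carbon-carbon double bond; C8-O6 rises to a double bond, which gives the ketone its carbonyl group. The aryl group is bonded directly to C8, one of the atoms whose bonds change: on the left-hand side it stands on a ring carbon of the beta-lactone, on the right-hand side on the carbonyl carbon of the ketone. The ketene carries no aryl group. In the 2-chlorophenyl group the chlorine atom stands ortho to the bond to C8; in the 3,5-difluorophenyl group the two fluorine atoms stand meta to that bond, one on each side of the ring.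

Neither the kind of energy nor the medium changes: each number is an electronic reaction energy in the gas phase; either member's reaction energy is a difference between the separate, relaxed molecules of the two sides: right-hand side less left-hand side; lower means more negative or less positive, and a lower member is named only where the two differ by more than 1.0 kcal/mol; the same structures, those optimised at B3LYP-D3(BJ)/def2-SVP, are used at both levels. Taken at B3LYP-D3(BJ)/def2-SVP, the reaction energy is 30.9 kcal/mol in the 2-chlorophenyl member's case and 26.3 kcal/mol in the 3,5-difluorophenyl member's; the two differ by 4.6 kcal/mol, with the 3,5-difluorophenyl member the lower. At ωB97M-V/def2-TZVP the 2-chlorophenyl member shows a reaction energy of 32.6 kcal/mol, the 3,5-difluorophenyl member one of 27.8 kcal/mol; the two differ by 4.8 kcal/mol, with the 3,5-difluorophenyl member the lower. The 3,5-difluorophenyl member's reaction energy less the 2-chlorophenyl member's equals the energy of an exchange on paper, in which the 3,5-difluorophenyl member's reaction runs forwards and the 2-chlorophenyl member's backwards. The 2-chlorophenyl member's reaction energy shifts by +1.7 kcal/mol between B3LYP-D3(BJ)/def2-SVP and ωB97M-V/def2-TZVP; the 3,5-difluorophenyl member's shifts by +1.5 kcal/mol; the difference was -4.6 kcal/mol and becomes -4.8 kcal/mol: a change of 0.2 kcal/mol. In this class, where 170 pairs of 138 reactions are counted, signs aside, the median is 1.0 kcal/mol for a reaction energy's shift and 0.8 kcal/mol for a difference's change, and 1.4 kcal/mol bounds the change in eight pairs out of ten; a lower member is named at B3LYP-D3(BJ)/def2-SVP in 136 pairs; at ωB97M-V/def2-TZVP that member stays lower in 126, gives way in none, and the call is too close in 10; this pair was itself counted. If the pair is a new one of this class, estimate the difference at ωB97M-V/def2-TZVP by the one at B3LYP-D3(BJ)/def2-SVP; eight times out of ten the two lie within 1.4 kcal/mol; of the 136 ranked pairs the ranking survives in 126; the 0.8 kcal/mol of a difference compares with 1.0 kcal/mol for a reaction energy on its own: larger, though not double; whether either level is right in itself, these counts do not say. Held against that rule, this pair's difference changes by 0.2 kcal/mol, within the rule's 1.4 kcal/mol; and the 3,5-difluorophenyl member keeps the lower reaction energy from B3LYP-D3(BJ)/def2-SVP to ωB97M-V/def2-TZVP.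

How often such an estimate holds was counted on some computed cases of the class; for further cases it may hold less often.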